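I look at the drawing: `Br/[CH:9]=[CH:8]/[CH:1]=[CH2:6].O=C1C[C:2](=[CH2:3])C(=O)O1>>O=C1C[C@:2]2(C(=O)O1)[CH2:6][CH:1]=[CH:8][C@@H:9](Br)[CH2:3]2`. On the left, bromine sits on C9. C9 starts a chain of four carbons with the double bonds C8-C9 and C6-C1, and C6 is a bare methylene end. In the partner, C2 carries the methylene C3 through a double bond. C2 stands in a five-membered ring. One neighbour of C2 in that ring is a carbonyl carbon, the other a ring methylene, and a ring oxygen links the two carbonyl groups.

The step drawn here, read from left to right, is a Diels-Alder reaction.

I track the bonds. C6-C2 forms. C9-C3 forms. C2-C3 drops to a single bond. C6-C1 drops to a single bond, C8-C9 drops to a single bond, and C1-C8 rises to a double bond. The product has a six-membered ring of carbons that shares C2 with the five-membered ring, and bromine stays on C9.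

Now the calculation. The saddle point and the minima on both sides were optimised at B3LYP-D3(BJ)/def2-SVP in the gas phase. At the saddle point the reacting atoms form a ring of six atoms, and the transition state is endo. Every other level is a single point on those geometries. How high is the barrier at the level of the geometry? What do the other levels give, and by how much do they differ from it?

Unless something else is named, an energy here is an electronic energy at B3LYP-D3(BJ)/def2-SVP in the gas phase, and a barrier is counted from the separated molecules. The step has a barrier in electronic energy above the separated molecules at B3LYP-D3(BJ)/def2-SVP in the gas phase that comes to 10.7 kcal/mol. Now I remove the dispersion term and keep the basis set. The calculation then shows a barrier in electronic energy above the separated molecules at B3LYP/def2-SVP//B3LYP-D3(BJ)/def2-SVP in the gas phase that comes to 22.1 kcal/mol. Now I change both functional and basis set. Next comes a barrier in electronic energy above the separated molecules at M06-2X/6-31G(d)//B3LYP-D3(BJ)/def2-SVP in the gas phase that comes to 13.5 kcal/mol.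

Now the reaction energies, in the same order. For the whole step I start with a -46.2 kcal/mol reaction energy in electronic energy between the separate, relaxed molecules of the two sides at B3LYP-D3(BJ)/def2-SVP in the gas phase. Next stands a -36.0 kcal/mol reaction energy in electronic energy between the separate, relaxed molecules of the two sides at B3LYP/def2-SVP//B3LYP-D3(BJ)/def2-SVP in the gas phase. The third entry is a -51.8 kcal/mol reaction energy in electronic energy between the separate, relaxed molecules of the two sides at M06-2X/6-31G(d)//B3LYP-D3(BJ)/def2-SVP in the gas phase.

I return to the barrier and set each level against the level of the geometry. I begin with the dispersion term. At B3LYP-D3(BJ)/def2-SVP, in electronic energy, the D3(BJ) dispersion term lowers the barrier, counted from the separated molecules, by 11.4 kcal/mol. Then I take the other functional and basis set. Going from B3LYP-D3(BJ)/def2-SVP to M06-2X/6-31G(d)//B3LYP-D3(BJ)/def2-SVP, in electronic energy in the gas phase, raises the barrier, counted from the separated molecules, by 2.8 kcal/mol.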